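`COC(OC)[C:9]1=[CH:7][CH2:3][S:6][CH:1]=[CH:8]1`

The dimethoxymethyl group sits on ring carbon C9, which is double-bonded to C7. C7 is joined to the saturated ring carbon C3, and C3 is tied to the sulfur S6. On the other side of the sulfur stands C1, double-bonded to C8, and C8 closes the ring back to C9. C3 carries two hydrogens, while C7, C8 and C1 carry one each. The ring holds six atoms.

The reaction as drawn is `COC(OC)[C:9]1=[CH:7][CH2:3][S:6][CH:1]=[CH:8]1>>COC(OC)/[C:9]([CH:7]=[CH2:3])=[CH:8]/[CH:1]=[S:6]`. The step drawn here, read from left to right, is a six-electron ring opening of a 2H-thiopyran, in which the bond from sulfur to the saturated ring carbon breaks, to an open-chain thiocarbonyl compound with a cis middle double bond. Reading the two sides against each other, S6-C3 breaks. S6-C1 rises to a double bond, C3-C7 rises to a double bond, and C9-C8 rises to a double bond. C7-C9 drops to a single bond, and C8-C1 drops to a single bond.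

From the structures the forecaster expected a path in one stage, with a single concerted transition state. It reasoned that no intermediate could be stabilized along the way. The forecaster judged the step to be unfavourable. It argued that a thiocarbonyl product should lie high in energy and that the gain in conjugation should be small. It reasoned that such an uphill step should put the transition state late. The forecaster thought that a weak carbon-sulfur single bond should keep the barrier from being prohibitive, and that the unstable product should push it up.

Now to the path. Unless something else is named, barriers are counted from the minimum at the reactant end of the path and given in electronic energy, in the gas phase, at B3LYP-D3(BJ)/def2-SVP. Bond orders are Wiberg bond orders in the IAO basis. The bond to watch along the way is S6-C3. 23% of the way along the stretch of the path in which the bonds change, the electronic energy at B3LYP-D3(BJ)/def2-SVP in the gas phase lies 14.4 kcal/mol above the minimum at the reactant end of the path; S6-C3 measures 2.17 Å (bond order 0.82).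

Where does the transition state lie on this stretch? The transition state comes at 66% of the stretch of the path in which the bonds change. The blind forecast that the transition state would be late holds: judged by how far the bond change has come at the transition state, 75% (under 40% early, over 60% late), the transition state is late; the per cent of the stretch says where it lies on the way, which is another measure.

How high is the climb to that point? The calculation gives a barrier that comes to 31.4 kcal/mol in electronic energy above the minimum at the reactant end of the path at ωB97M-V/def2-TZVP//B3LYP-D3(BJ)/def2-SVP in the gas phase. The path itself has a barrier that comes to 23.5 kcal/mol in electronic energy above the minimum at the reactant end of the path at B3LYP-D3(BJ)/def2-SVP in the gas phase. The blind forecast of 30.0 kcal/mol for the barrier in electronic energy above the minimum at the reactant end of the path at B3LYP-D3(BJ)/def2-SVP in the gas phase came out 6.5 kcal/mol too high.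

Now back to S6-C3. 98% of the way along the stretch of the path in which the bonds change, the electronic energy at B3LYP-D3(BJ)/def2-SVP in the gas phase lies 22.4 kcal/mol above the minimum at the reactant end of the path; S6-C3 measures 2.90 Å (bond order 0.13). The path goes on beyond the point at 98% of that stretch: the energy there is still 2.0 kcal/mol above the minimum at the product end of the path. The whole step carries a reaction energy that comes to 20.4 kcal/mol in electronic energy between the minima at the two ends of the path at B3LYP-D3(BJ)/def2-SVP in the gas phase. The blind forecast that the path would run in one stage holds: the path has a single stage.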